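`C/[N:9]=[N+:3](\C)[N-:2]C(=O)C(F)F.Cl[C:4]#[CH:8]`

Two bonds have to be made here, N9-C4 and N2-C8, and no bond is drawn as breaking. N9 and N2 are the two outer nitrogens of the chain N9-N3-N2, and C4 and C8 are the two carbons of the alkyne. The reaction as drawn is `C/[N:9]=[N+:3](\C)[N-:2]C(=O)C(F)F.Cl[C:4]#[CH:8]>>C[N:9]1[N:3](C)[N:2](C(=O)C(F)F)[CH:8]=[C:4]1Cl`. As drawn, from left to right, this step is a 1,3-dipolar cycloaddition of an azimine to an alkyne.

The structures show what each atom brings along. N9 carries a methyl group and is double-bonded to N3. N3 carries a second methyl group and the formal positive charge. N2 carries the formal negative charge and the difluoroacetyl group. On the alkyne, C4 bears the chlorine and C8 the hydrogen. N9 therefore ends up joined to the carbon with the chlorine, and N2 to the carbon with the hydrogen. A five-membered ring closes, running N9, N3, N2, C8, C4 and back to N9. N9-N3 drops to a single bond. C4-C8, triple in the alkyne, is a double bond in the ring.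

Two conventions apply from here on. By bond order is meant the Wiberg bond order in the IAO basis, by charge the IAO charge. For the energies, the level is B3LYP-D3(BJ)/def2-SVP in the gas phase and the energies are given in electronic energy, unless something else is named; a barrier is counted from the complex of the two partners.

Where does the transition state lie? The transition state lies at 38% of the stretch of the path in which the bonds change. The atoms to look at there are N9 and C4, then N2 and C8: 38% into the stretch of the path in which the bonds change, the electronic energy at B3LYP-D3(BJ)/def2-SVP in the gas phase stands at 13.7 kcal/mol above the complex of the two partners; N9-C4 is 2.17 Å long (bond order 0.32), N2-C8 is 2.18 Å long (0.29). For the climb to this point, the calculation gives a barrier in electronic energy above the complex of the two partners at B3LYP-D3(BJ)/def2-SVP in the gas phase that comes to 13.7 kcal/mol. Beside it stands a barrier in electronic energy above the complex of the two partners at ωB97M-V/def2-TZVP//B3LYP-D3(BJ)/def2-SVP in the gas phase that comes to 16.9 kcal/mol.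

How far have the two new bonds come at the transition state? The two forming bonds have made 29% of their change in bond order at the transition state, on average: by that measure (under 40% early, over 60% late) it is early; where it lies on the way, in per cent of the stretch, is another measure.

Has one of them come further than the other there? At the transition state, N2-C8 and N9-C4 are about equally far along.

Do the two bonds change together, or one after the other? Along the path N2-C8 and N9-C4 change together.

At what point is each of them half changed? N9-C4 is half changed at 55% of the stretch of the path in which the bonds change, and N2-C8 is half changed at 55% of that stretch.

Past the transition state, the atoms to watch are again N9 and C4, N2 and C8. 74% into the stretch of the path in which the bonds change, the electronic energy at B3LYP-D3(BJ)/def2-SVP in the gas phase stands at 8.3 kcal/mol below the complex of the two partners; N9-C4 is 1.74 Å long (bond order 0.81), N2-C8 is 1.79 Å long (0.74).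

The point at 74% of that stretch is not the path's end: its energy stands 47.7 kcal/mol above the minimum at the product end of the path. The step has a -56.0 kcal/mol reaction energy in electronic energy between the minima at the two ends of the path at B3LYP-D3(BJ)/def2-SVP in the gas phase.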